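In `C[S@:5](=[O:2])[C:6](C)(C)[CH2:9]c1cccnc1` the sulfur S5 bears a methyl group, the oxygen O2 and the carbon C6. C6 bears two methyl groups, and its neighbour C9 bears the pyridine ring and, among its hydrogens, H9. The step is drawn as `C[S@:5](=[O:2])[C:6](C)(C)[CH2:9]c1cccnc1>>C[S:5][OH:2].C[C:6](C)=[CH:9]c1cccnc1`. Reading one side against the other, H9-C9 and C6-S5 break, H9-O2 forms, S5-O2 drops to a single bond, and C9-C6 rises to a double bond, which leaves `CC(C)=Cc1cccnc1` beside `CSO`.

The step drawn here, read from left to right, is a sulfoxide syn elimination.

The saddle point and the minima on both sides were optimised at B3LYP-D3(BJ)/def2-SVP; every other level discussed is a single point on those structures. How high is the barrier at the level that produced these structures, what does the reaction energy come to, and how far do the two numbers differ at the other levels?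

Energies are given in electronic energy at B3LYP-D3(BJ)/def2-SVP in the gas phase and a barrier is counted from the reactant at its lowest located minimum, unless something else is named. For this elimination the calculation finds a barrier of 21.6 kcal/mol above the reactant at its lowest located minimum, in electronic energy at B3LYP-D3(BJ)/def2-SVP in the gas phase. Across the whole step there is a reaction energy that comes to 10.7 kcal/mol between the separate, relaxed molecules of the two sides, in electronic energy at B3LYP-D3(BJ)/def2-SVP in the gas phase.

The first single point to consider is B3LYP/6-31G(d). For the saddle point it returns a barrier of 23.9 kcal/mol above the reactant at its lowest located minimum, in electronic energy at B3LYP/6-31G(d)//B3LYP-D3(BJ)/def2-SVP in the gas phase. The two sides of the step stand at a reaction energy that comes to 2.8 kcal/mol between the separate, relaxed molecules of the two sides, in electronic energy at B3LYP/6-31G(d)//B3LYP-D3(BJ)/def2-SVP in the gas phase. From B3LYP-D3(BJ)/def2-SVP to B3LYP/6-31G(d)//B3LYP-D3(BJ)/def2-SVP the barrier, counted from the reactant at its lowest located minimum, rises by 2.3 kcal/mol; both barriers are in electronic energy in the gas phase.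

Next comes PBE0-D3(BJ)/def2-SVP, a different functional on the basis set of the optimisation. Its result for the saddle point is a barrier of 24.0 kcal/mol above the reactant at its lowest located minimum, in electronic energy at PBE0-D3(BJ)/def2-SVP//B3LYP-D3(BJ)/def2-SVP in the gas phase. For the whole step it yields a reaction energy that comes to 14.9 kcal/mol between the separate, relaxed molecules of the two sides, in electronic energy at PBE0-D3(BJ)/def2-SVP//B3LYP-D3(BJ)/def2-SVP in the gas phase. From B3LYP-D3(BJ)/def2-SVP to PBE0-D3(BJ)/def2-SVP//B3LYP-D3(BJ)/def2-SVP the barrier, counted from the reactant at its lowest located minimum, rises by 2.4 kcal/mol; both barriers are in electronic energy in the gas phase.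

That basis set also belongs to ωB97X-D/def2-SVP. This single point assigns the step a barrier of 26.5 kcal/mol above the reactant at its lowest located minimum, in electronic energy at ωB97X-D/def2-SVP//B3LYP-D3(BJ)/def2-SVP in the gas phase. Between the two sides it places a reaction energy that comes to 10.9 kcal/mol between the separate, relaxed molecules of the two sides, in electronic energy at ωB97X-D/def2-SVP//B3LYP-D3(BJ)/def2-SVP in the gas phase. From B3LYP-D3(BJ)/def2-SVP to ωB97X-D/def2-SVP//B3LYP-D3(BJ)/def2-SVP the barrier, counted from the reactant at its lowest located minimum, rises by 4.9 kcal/mol; both barriers are in electronic energy in the gas phase.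

The same functional with another basis set is ωB97X-D/def2-TZVP. For the saddle point the calculation now has a barrier of 33.3 kcal/mol above the reactant at its lowest located minimum, in electronic energy at ωB97X-D/def2-TZVP//B3LYP-D3(BJ)/def2-SVP in the gas phase. The whole step comes with a reaction energy that comes to 16.1 kcal/mol between the separate, relaxed molecules of the two sides, in electronic energy at ωB97X-D/def2-TZVP//B3LYP-D3(BJ)/def2-SVP in the gas phase. From B3LYP-D3(BJ)/def2-SVP to ωB97X-D/def2-TZVP//B3LYP-D3(BJ)/def2-SVP the barrier, counted from the reactant at its lowest located minimum, rises by 11.7 kcal/mol; both barriers are in electronic energy in the gas phase.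

Finally, ωB97M-V/def2-TZVP shares that basis set and has a functional of its own. The saddle point here stands at a barrier of 34.3 kcal/mol above the reactant at its lowest located minimum, in electronic energy at ωB97M-V/def2-TZVP//B3LYP-D3(BJ)/def2-SVP in the gas phase. For the two sides this single point returns a reaction energy that comes to 16.9 kcal/mol between the separate, relaxed molecules of the two sides, in electronic energy at ωB97M-V/def2-TZVP//B3LYP-D3(BJ)/def2-SVP in the gas phase. From B3LYP-D3(BJ)/def2-SVP to ωB97M-V/def2-TZVP//B3LYP-D3(BJ)/def2-SVP the barrier, counted from the reactant at its lowest located minimum, rises by 12.7 kcal/mol; both barriers are in electronic energy in the gas phase.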